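`CC[C:9]([CH:8]=[CH2:7])=[CH2:1].N#C/[CH:6]=[CH:2]/Cl`

I start with the ring. Six atoms carry every change: C1, C9, C8, C7, C6 and C2. Four of them belong to `[CH2:7]=[CH:8][C:9](=[CH2:1])CC`, where C9 bears the ethyl group and is joined to C1 on one side and C8 on the other. Two belong to `N#C/[CH:6]=[CH:2]/Cl`, where C6 bears the cyano group and C2 the chlorine.

Now I close it. C7-C6 forms. C1-C2 forms. Inside the four-carbon unit, C7-C8 drops to a single bond and C9-C1 drops to a single bond. C8-C9 rises to a double bond. C6-C2 drops to a single bond. What I get is `CCC1=CC[C@H](C#N)[C@@H](Cl)C1`, a six-membered carbocycle with the cyano group and the chlorine on neighbouring carbons. The saddle point is the endo one, with the reacting atoms in a ring of six.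

That settles what happens. It leaves the height open. How high is the barrier? And is there one number for it, or does the number depend on how the same saddle point is evaluated?

I fix a convention before I quote anything: unless something else is named, an energy here is an electronic energy at ωB97M-V/def2-TZVP on geometries from B3LYP-D3(BJ)/def2-SVP in the gas phase, and a barrier is counted from the separated molecules. With that fixed, the calculation finds a barrier of 19.2 kcal/mol in electronic energy above the separated molecules at ωB97M-V/def2-TZVP//B3LYP-D3(BJ)/def2-SVP in the gas phase.

Next I keep the geometries and change only the level. What does each one give? Side by side, the barrier in electronic energy above the separated molecules in the gas phase, always with the saddle point and the minima on both sides as optimised at B3LYP-D3(BJ)/def2-SVP, comes to 12.1 kcal/mol at B3LYP-D3(BJ)/def2-SVP, 11.3 kcal/mol at B3LYP-D3(BJ)/6-31G(d), 10.7 kcal/mol at PBE0-D3(BJ)/def2-SVP, 18.0 kcal/mol at ωB97X-D/6-311+G(d,p) and 19.2 kcal/mol at ωB97M-V/def2-TZVP.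

I take the shifts against the geometry's own level one at a time. With the other basis set, in electronic energy in the gas phase, the change from B3LYP-D3(BJ)/def2-SVP to B3LYP-D3(BJ)/6-31G(d)//B3LYP-D3(BJ)/def2-SVP moves the barrier, counted from the separated molecules, by 0.8 kcal/mol, which counts as about the same. With the other hybrid functional, in electronic energy in the gas phase, the change from B3LYP-D3(BJ)/def2-SVP to PBE0-D3(BJ)/def2-SVP//B3LYP-D3(BJ)/def2-SVP lowers the barrier, counted from the separated molecules, by 1.5 kcal/mol. With the range-separated functional, in electronic energy in the gas phase, the change from B3LYP-D3(BJ)/def2-SVP to ωB97X-D/6-311+G(d,p)//B3LYP-D3(BJ)/def2-SVP raises the barrier, counted from the separated molecules, by 5.9 kcal/mol.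

The medium comes at the end. I begin with toluene, and going from the gas phase to a conductor-like polarizable continuum model of toluene at B3LYP-D3(BJ)/def2-SVP, in electronic energy, moves the barrier, counted from the separated molecules, by 0.2 kcal/mol, which counts as about the same. In the second model of toluene, going from the gas phase to the SMD (solvation model based on density) continuum model of toluene at B3LYP-D3(BJ)/def2-SVP, in electronic energy, moves the barrier, counted from the separated molecules, by 0.2 kcal/mol, which counts as about the same. Then I turn to acetonitrile, where going from the gas phase to a conductor-like polarizable continuum model of acetonitrile at B3LYP-D3(BJ)/def2-SVP, in electronic energy, moves the barrier, counted from the separated molecules, by 0.3 kcal/mol, which counts as about the same. For the second model of acetonitrile, going from the gas phase to the SMD (solvation model based on density) continuum model of acetonitrile at B3LYP-D3(BJ)/def2-SVP, in electronic energy, moves the barrier, counted from the separated molecules, by 0.3 kcal/mol, which counts as about the same.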